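Before any energy is quoted, it pays to ask what the drawing alone tells. In `[H]/N=C/[C:3](C)=[C:4](/[OH:7])[C:2](N)=O` the atom C3 carries a methyl group and the carbon of an imine unit, and it is joined by a double bond to C4. C4 bears the hydroxyl oxygen O7 and the amide carbon C2, which itself holds an amino group and a carbonyl oxygen. In `[H]/N=C/[C:3](C)([C:2](N)=O)/[C-:4]=[O+:7]/[H]` the amide group sits on C3, and C4 keeps only C3 and O7 as neighbours, drawn with a negative formal charge on C4 and a positive one on O7. So the amide carbon migrates from one carbon to its neighbour: C4-C2 breaks and C2-C3 forms. In the drawing, C4-C3 drops to a single bond and C4-O7 rises to a double bond. At the saddle point the reacting atoms C2, C3 and C4 form a ring of three atoms.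

How high is the climb for such a shift, and how does the product end of the path stand against the reactant end? And what must be known before a figure means anything? One convention first: the level is B3LYP-D3(BJ)/def2-SVP in the gas phase and the energies are given in electronic energy, unless something else is named; a barrier is counted from the minimum at the reactant end of the path.

With that fixed, the calculation gives a barrier in electronic energy above the minimum at the reactant end of the path at B3LYP-D3(BJ)/def2-SVP in the gas phase that comes to 67.2 kcal/mol. How far does this figure depend on the level chosen? For the answer, keeping the structures of the saddle point and of the minima on both sides as B3LYP-D3(BJ)/def2-SVP gave them, the barrier in electronic energy above the minimum at the reactant end of the path in the gas phase is 67.2 kcal/mol at B3LYP-D3(BJ)/def2-SVP, 68.1 kcal/mol at B3LYP/def2-SVP, 65.4 kcal/mol at M06-2X/def2-TZVP and 63.8 kcal/mol at ωB97M-V/def2-TZVP.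

What of the energy between the two ends? At the geometry's own level the calculation gives a reaction energy of 53.1 kcal/mol in electronic energy between the minima at the two ends of the path at B3LYP-D3(BJ)/def2-SVP in the gas phase. Taking the dispersion term away, it gives a reaction energy of 54.3 kcal/mol in electronic energy between the minima at the two ends of the path at B3LYP/def2-SVP//B3LYP-D3(BJ)/def2-SVP in the gas phase. The next level in the same order yields a reaction energy of 50.1 kcal/mol in electronic energy between the minima at the two ends of the path at M06-2X/def2-TZVP//B3LYP-D3(BJ)/def2-SVP in the gas phase. The last one yields a reaction energy of 47.2 kcal/mol in electronic energy between the minima at the two ends of the path at ωB97M-V/def2-TZVP//B3LYP-D3(BJ)/def2-SVP in the gas phase.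

Now the differences in the barrier, level by level. What does the dispersion term do by itself? According to the calculation, at B3LYP-D3(BJ)/def2-SVP, in electronic energy, the D3(BJ) dispersion term moves the barrier, counted from the minimum at the reactant end of the path, by 0.9 kcal/mol, which counts as about the same. What does the change to the next level do? Here, set against B3LYP-D3(BJ)/def2-SVP, M06-2X/def2-TZVP//B3LYP-D3(BJ)/def2-SVP lowers the barrier, counted from the minimum at the reactant end of the path, by 1.8 kcal/mol, both in electronic energy in the gas phase. And for the remaining level, set against B3LYP-D3(BJ)/def2-SVP, ωB97M-V/def2-TZVP//B3LYP-D3(BJ)/def2-SVP lowers the barrier, counted from the minimum at the reactant end of the path, by 3.4 kcal/mol, both in electronic energy in the gas phase.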